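Start with what the drawing shows. In `[H]/N=[CH:6]\[C:1](=[O:5])[CH:7]=[C:8](N)N` the carbonyl carbon C1 carries its oxygen O5 and two carbon neighbours. One is C6, the carbon of an imine group whose nitrogen bears a hydrogen. The other is C7, an alkene carbon with one hydrogen, and C7 is double-bonded to C8, which holds two amino groups. So the imine carbon sits on one side of the carbonyl group and the diamino alkene on the other.

In the product `[H]/N=[CH:6]\[C:8](N)(N)[CH:7]=[C:1]=[O:5]` the imine carbon has changed its seat. C1-C6 breaks and C8-C6 forms, so the whole imine group moves from the carbonyl carbon to the carbon with the two amino groups. C8 ends up with four single bonds: C8-C7 drops to a single bond. C1-C7 rises to a double bond, and C1, now joined only to C7 and O5, is the middle atom of a ketene unit.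

At the saddle point C1, C7, C8 and C6 form a four-membered ring, with O5 hanging outside it on C1. The saddle point and the minima on both sides of it were optimised at B3LYP-D3(BJ)/def2-SVP; every other level is a single point on those structures.

What I want to know before taking such a number from a paper is plain. How high is the climb for this shift of the imine group? And what does each level say about it?

A word on conventions before any energy: what follows is electronic energy at B3LYP-D3(BJ)/def2-SVP in the gas phase wherever nothing else is named, with each barrier counted from the minimum at the reactant end of the path.

For the climb itself, the barrier in electronic energy above the minimum at the reactant end of the path in the gas phase, always with the saddle point and the minima on both sides as optimised at B3LYP-D3(BJ)/def2-SVP, comes to 60.3 kcal/mol at B3LYP-D3(BJ)/def2-SVP, 61.3 kcal/mol at B3LYP/def2-SVP and 62.6 kcal/mol at M06-2X/def2-TZVP.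

Next the other end of the path, the ketene. At the geometry's own level the calculation finds a reaction energy in electronic energy between the minima at the two ends of the path at B3LYP-D3(BJ)/def2-SVP in the gas phase that comes to 24.4 kcal/mol. With the dispersion term left out there is a reaction energy in electronic energy between the minima at the two ends of the path at B3LYP/def2-SVP//B3LYP-D3(BJ)/def2-SVP in the gas phase that comes to 24.8 kcal/mol. The third level yields a reaction energy in electronic energy between the minima at the two ends of the path at M06-2X/def2-TZVP//B3LYP-D3(BJ)/def2-SVP in the gas phase that comes to 19.7 kcal/mol.

Now the shifts in the barrier against the geometry's own level. As for the dispersion correction, at B3LYP-D3(BJ)/def2-SVP, in electronic energy, the D3(BJ) dispersion term moves the barrier, counted from the minimum at the reactant end of the path, by 1.0 kcal/mol, which counts as about the same. As for the third level, going from B3LYP-D3(BJ)/def2-SVP to M06-2X/def2-TZVP//B3LYP-D3(BJ)/def2-SVP, in electronic energy in the gas phase, raises the barrier, counted from the minimum at the reactant end of the path, by 2.3 kcal/mol.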